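Start with what you can read off the drawing: `CO[CH:8]=[CH2:4].CC(C)[C:3](=[O:10])[O:2][OH:5]>>CO[C@H:8]1[CH2:4][O:5]1.CC(C)[C:3]([OH:10])=[O:2]`. The methoxy group sits on C8 of the alkene, and C4 is the methylene end. On the other partner, C3 carries the carbonyl oxygen O10, the peroxide oxygens O2 and O5, and an isopropyl group. Now swap that isopropyl group for 4-chlorophenyl, and the partner becomes `O=C(OO)c1ccc(Cl)cc1`. The alkene stays the same in both members.

Where does the change sit? It sits on C3, and no bond to C3 forms or breaks as drawn. The bonds that do are one atom further out: O5-O2 breaks at O2, and H5-O10 forms at O10. Beyond them, O5-H5 breaks, while C4-O5 and C8-O5 form.

What would you guess from the structures alone? The forecaster reasoned that the alkene would attack an electrophilic O5. It argued that electron-poor partners should therefore be better. The 4-chlorophenyl ring was thought to withdraw electrons from the peroxide oxygens. The isopropyl group was thought to push electrons toward them. The forecaster concluded that the 4-chlorophenyl member would have the lower barrier. It guessed the size of the gap as well.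

The setting, unless another is named: electronic energy, ωB97M-V/def2-TZVP//B3LYP-D3(BJ)/def2-SVP, the gas phase, with a barrier measured from the separated molecules. On the ordering of the two members, the blind forecast that the 4-chlorophenyl member would have the lower barrier holds: the barrier in electronic energy above the separated molecules at ωB97M-V/def2-TZVP//B3LYP-D3(BJ)/def2-SVP in the gas phase for the 4-chlorophenyl member, 20.0 kcal/mol, is lower than that for the isopropyl member, 21.9 kcal/mol. The blind forecast of 1.5 kcal/mol for the gap by which the 4-chlorophenyl member would lie below the other, both barriers taken in electronic energy above the separated molecules at ωB97M-V/def2-TZVP//B3LYP-D3(BJ)/def2-SVP in the gas phase, came out 0.4 kcal/mol too small, which counts as a hit. What does the swap on C3 do to the barrier? The barrier in electronic energy above the separated molecules at ωB97M-V/def2-TZVP//B3LYP-D3(BJ)/def2-SVP in the gas phase of the isopropyl member lies 1.9 kcal/mol above that of the 4-chlorophenyl member.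

Now you turn to the transition states. By bond order is meant the Wiberg bond order in the IAO basis, at B3LYP-D3(BJ)/def2-SVP. The transition state is early in both members.

Begin at O2, the neighbour of C3: how does O5-O2 stand against O5-H5? At the transition state of the isopropyl member, O5-O2 is further along than O5-H5, and at the transition state of the 4-chlorophenyl member, O5-O2 is further along than O5-H5. And against H5-O10, at the other neighbour of C3? At the transition state of the isopropyl member, H5-O10 is less advanced than O5-O2, and at the transition state of the 4-chlorophenyl member, H5-O10 is less advanced than O5-O2.

Next, look at the alkene, where O5 arrives at two carbons. C4-O5 is further along than C8-O5 at the transition state of the isopropyl member, and at the transition state of the 4-chlorophenyl member, C8-O5 is less advanced than C4-O5. How does C8-O5 stand against the peroxide bond? O5-O2 is further along than C8-O5 at the transition state of the isopropyl member, and O5-O2 is further along than C8-O5 at the transition state of the 4-chlorophenyl member. And the C4 end against the moving proton? C4-O5 is further along than H5-O10 at the transition state of the isopropyl member, and at the transition state of the 4-chlorophenyl member, C4-O5 is further along than H5-O10.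

Now compare the members bond by bond: the two members are about the same in the mean share of their change in bond order that the several forming and breaking bonds have made, the share of its change in bond order that C4-O5 has made, the share of its change in bond order that C8-O5 has made, the share of its change in bond order that H5-O10 has made, the share of its change in bond order that O5-H5 has made, the share of its change in bond order that O5-O2 has made and the synchronicity, all at the transition state.

Where does the step end? The reaction energy in electronic energy between the separate, relaxed molecules of the two sides at ωB97M-V/def2-TZVP//B3LYP-D3(BJ)/def2-SVP in the gas phase for the 4-chlorophenyl member, -50.0 kcal/mol, is lower than that for the isopropyl member, -48.7 kcal/mol. And at the level that gave the geometries? The barrier in electronic energy above the separated molecules at B3LYP-D3(BJ)/def2-SVP in the gas phase for the 4-chlorophenyl member, 8.3 kcal/mol, and that for the isopropyl member, 9.2 kcal/mol, are about the same.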